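`C[C:3]1=[C:5](C)[C@@H:8]2[CH:2]=[C:9](C(F)(F)F)[C@H:6]1[C:11](=O)[O:4]2>>O=[C:11]=[O:4].C[c:3]1[cH:6][c:9](C(F)(F)F)[cH:2][cH:8][c:5]1C`

`C[C:9]1=[CH:2][C@@H:8]2[O:4][C:11](=O)[C@H:6]1[C:3](C)=[C:5]2C>>C[c:9]1[cH:2][cH:8][c:5](C)[c:3](C)[cH:6]1.O=[C:11]=[O:4]`

Read from left to right, both reactions drawn here are of one class: each is a retro-Diels-Alder loss of carbon dioxide from the bicyclic adduct of a 2-pyrone and an alkyne.

The single change between the two structures is the group on C9: the trifluoromethyl member carries a trifluoromethyl group on that atom, the methyl member a methyl group. The rest of the drawing is common to the two. Each reactant is a bridged bicyclic lactone with two bridgehead carbons, C6 and C8, linked by three bridges of two atoms each. C3 and C5 form one bridge, joined by a double bond and bearing one methyl group apiece. C9 and C2 form another, also joined by a double bond. C11 and O4 form the lactone bridge, with C11 as the carbonyl carbon. C6 is bonded to C3, C9 and C11; C8 is bonded to C5, C2 and O4.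

In each member two bonds break, C6-C11 and C8-O4, and no bond forms between atoms that were apart. The varied group stands on neither end of a breaking bond: C9 is bonded directly to C6, an end of the breaking bond C6-C11, and is separated from C8 by C2. The lactone bridge leaves as carbon dioxide, in which O4-C11 rises to a double bond. The remaining carbon ring becomes a benzene ring, with methyl groups on C3 and C5 and the varied group on C9. The trifluoromethyl member thus gives a dimethyl(trifluoromethyl)benzene, and the methyl member a trimethylbenzene.

All barriers here are electronic energies from one level, B3LYP-D3(BJ)/def2-SVP; gaps of 1.0 kcal/mol or less are left uncalled; a barrier means, for both members, the height above the reactant at its lowest located minimum; no structure is optimised anew in the solvent model: the geometries are the gas-phase ones.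

The barriers in the gas phase are 16.3 kcal/mol for the trifluoromethyl member and 14.6 kcal/mol for the methyl member; between the two lies a gap of 1.7 kcal/mol, the methyl member being the lower.

In a conductor-like polarizable continuum model of toluene the calculation gives 15.7 kcal/mol for the trifluoromethyl member and 13.7 kcal/mol for the methyl member: the two lie 2.0 kcal/mol apart, and the methyl member has the lower barrier.

With the change of medium the trifluoromethyl member's barrier moves by -0.6 kcal/mol and the methyl member's by -0.9 kcal/mol; with its sign, as the methyl member's barrier less the trifluoromethyl member's, the gap reads -1.7 kcal/mol and then -2.0 kcal/mol: a move of 0.3 kcal/mol.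

Across 329 counted pairs of 247 reactions in this class, the sizes of the moves have these medians: 0.5 kcal/mol for a barrier, 0.2 kcal/mol for a gap; for eight of ten gaps the move is 0.4 kcal/mol or less; where the gap is called in the gas phase, in 129 pairs, the order holds in the conductor-like model of toluene in 115, turns in none and is too close to call in 14; the class's count takes in this pair too.

Where a further pair of the class comes in, take the gap in the gas phase as the estimate of the gap in the conductor-like model of toluene, usually to within 0.4 kcal/mol; the barriers themselves move at least twice as far: 0.5 kcal/mol in the median against 0.2 kcal/mol; what is counted is what the change of medium does to a pair's gap, not the error of the continuum model.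

Here the gap moves by 0.3 kcal/mol, which is within the allowance of 0.4 kcal/mol; and the order stands: the lower barrier is the methyl member's in the gas phase and in the conductor-like model of toluene.

How often such an estimate holds was counted on some computed cases of the class; for further cases it may hold less often.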